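The bonds at stake in `C[C@@H:4]1[CH:7]=[C:1](c2ccccc2)[O:6]1>>C/[CH:4]=[CH:7]/[C:1](c1ccccc1)=[O:6]` are O6-C4, O6-C1, C7-C4 and C1-C7. O6-C4 breaks, O6-C1 rises to a double bond, C7-C4 rises to a double bond, and C1-C7 drops to a single bond. The reactant is a four-membered ring holding one oxygen atom, and the product is an open chain. C4 bears the methyl group, C1 bears the phenyl group, and in the product C1 is the carbonyl carbon. As drawn, from left to right, this step is a four-electron ring opening of a 2H-oxete. Three questions stand open. How high is the saddle point between these two structures? How does that height move from one kind of energy to the next? Where does the step end, relative to its start? All the barriers of this paragraph belong to that one saddle point.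

What follows is electronic energy at ωB97M-V/def2-TZVP on geometries from B3LYP-D3(BJ)/def2-SVP in the gas phase wherever nothing else is named, with each barrier counted from the reactant at its lowest located minimum. On that footing the step has to pass a barrier in electronic energy above the reactant at its lowest located minimum at ωB97M-V/def2-TZVP//B3LYP-D3(BJ)/def2-SVP in the gas phase that comes to 25.5 kcal/mol. Zero-point energy is the first correction, and with it the calculation arrives at a barrier in electronic energy with zero-point energy above the reactant at its lowest located minimum at ωB97M-V/def2-TZVP//B3LYP-D3(BJ)/def2-SVP in the gas phase that comes to 23.7 kcal/mol. Stated as a shift, going from electronic energy to electronic energy with zero-point energy at B3LYP-D3(BJ)/def2-SVP in the gas phase lowers the barrier, counted from the reactant at its lowest located minimum, by 1.9 kcal/mol. Enthalpy comes next, with a barrier in enthalpy above the reactant at its lowest located minimum at ωB97M-V/def2-TZVP//B3LYP-D3(BJ)/def2-SVP in the gas phase that comes to 23.8 kcal/mol. As a shift, going from electronic energy to enthalpy at B3LYP-D3(BJ)/def2-SVP in the gas phase lowers the barrier, counted from the reactant at its lowest located minimum, by 1.7 kcal/mol. The free energy of activation is the difference in free energy between the saddle point and the reactant minimum, the quantity that transition state theory places in the exponent of the rate constant. The harmonic treatment of the vibrations leads to a barrier in free energy (harmonic, 1 atm) above the reactant at its lowest located minimum at ωB97M-V/def2-TZVP//B3LYP-D3(BJ)/def2-SVP in the gas phase that comes to 23.2 kcal/mol. As a shift, going from electronic energy to free energy (harmonic, 1 atm) at B3LYP-D3(BJ)/def2-SVP in the gas phase lowers the barrier, counted from the reactant at its lowest located minimum, by 2.3 kcal/mol. The treatment of the low modes is the next setting to change, and the step then shows a barrier in free energy (low modes after Grimme, 1 atm) above the reactant at its lowest located minimum at ωB97M-V/def2-TZVP//B3LYP-D3(BJ)/def2-SVP in the gas phase that comes to 23.3 kcal/mol. The standard state remains, and with the harmonic treatment its change brings a barrier in free energy (harmonic, 1 M) above the reactant at its lowest located minimum at ωB97M-V/def2-TZVP//B3LYP-D3(BJ)/def2-SVP in the gas phase that comes to 23.2 kcal/mol. Changing both settings at once gives a barrier in free energy (low modes after Grimme, 1 M) above the reactant at its lowest located minimum at ωB97M-V/def2-TZVP//B3LYP-D3(BJ)/def2-SVP in the gas phase that comes to 23.3 kcal/mol.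

Where the step leads is the last question. The step carries a reaction energy of -26.4 kcal/mol in electronic energy between the minima at the two ends of the path at B3LYP-D3(BJ)/def2-SVP in the gas phase. It also carries a reaction energy of -22.7 kcal/mol in electronic energy between the minima at the two ends of the path at ωB97M-V/def2-TZVP//B3LYP-D3(BJ)/def2-SVP in the gas phase.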